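Two molecules react: an amino alcohol whose central carbon carries a methyl group, a hydroxyl group, an amino group and an imine arm, and ethyne. The labelled reaction is `[H]/N=C\[C:1](N)([OH:7])[CH3:9].[CH:4]#[CH:5]>>[H]/N=C\[C:1](N)=[O:7].[CH2:4]=[CH:5][CH3:9]`. As drawn, C4-H7 and C9-C5 form, while H7-O7 and C9-C1 break, leaving an amide carbonyl on one side and propene on the other. In the naming used from here on, partner A is `[H]/N=C\[C:1]([CH3:9])(N)[OH:7]`, which bears C1, H7, O7 and C9, and partner B is `[CH:4]#[CH:5]`, which bears C4 and C5. The reacting atoms form a ring of six atoms at the transition state, and each end of the path is one complex in which the molecules lie side by side.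

The IAO charges on the named atoms, at B3LYP-D3(BJ)/def2-SVP, in e, each at the reactant end of the path, at the transition state and at the product end: H7 0.35, 0.31, 0.15; O7 -0.53, -0.46, -0.49; C1 0.30, 0.35, 0.39; C9 -0.40, -0.53, -0.39; C5 -0.20, -0.12, -0.11; C4 -0.21, -0.35, -0.31. C9 is the carbon of the methyl group that passes from the carbinol carbon to the alkyne, and at the transition state C9 is more negative than at the reactant end of the path, by 0.13 e, and than at the product end, by 0.14 e. C4 is the alkyne carbon that receives the hydroxyl hydrogen; among the named atoms C4 and C9 have become more negative on the way to the transition state, by 0.14 e and 0.13 e, more than any other. For the amino alcohol taken as one unit, the calculation finds that partner A as a whole bears a net charge of +0.12 e at the transition state: it has given up that much negative charge to the other partner.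

Once more in the order reactant end of the path, transition state, product end, the bonds that change have these Wiberg orders (IAO basis, at B3LYP-D3(BJ)/def2-SVP): C4-H7 0.02, 0.24, 0.94; C9-C5 0.00, 0.36, 1.05; H7-O7 0.83, 0.61, 0.01; C9-C1 0.98, 0.42, 0.00; C1-O7 0.97, 1.20, 1.67; C5-C4 2.96, 2.48, 1.95. C9-C1 is the bond that holds the methyl group to the carbon bearing oxygen and nitrogen, and C4-H7 is the new bond to hydrogen at the alkyne terminus: at the transition state C9-C1, which breaks, has gone through 57% of its change in bond order, the most among the bonds that form or break, and C4-H7, which forms, through 24%, the least. Added up over the changing bonds that end at one atom, the Wiberg orders at the reactant end of the path, at the transition state and at the product end come to: C9 (C9-C5 and C9-C1): 0.98, 0.78, 1.05, lowest at the transition state; C4 (C4-H7 and C5-C4): 2.98, 2.72, 2.89, lowest at the transition state. Lowest at the transition state, by 0.10 or more against both ends, in 95, neither lowest nor highest by that much in 5, highest in 0: that is how the sum of the orders of an atom's changing bonds stands in every 100 named atoms, in the steps computed for this set as this one was, that have two or more such bonds and are more negative at the transition state than at either end of the path; C9 is among the 95 with the lowest sum at the transition state. For this transfer of a methyl group and a hydrogen atom to ethyne, the computed path has a 78.8 kcal/mol barrier in electronic energy above the separated molecules at ωB97M-V/def2-TZVP//B3LYP-D3(BJ)/def2-SVP in the gas phase.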